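The reactant joins a ketone carbonyl group directly to a diazo group: `O=[C:2]([CH:4]=[N+:6]=[N-:9])[CH2:1]CC1CCC1>>[N:9]#[N:6].O=[C:2]=[CH:4][CH2:1]CC1CCC1`. As drawn, from left to right, this step is a Wolff rearrangement.

C2 is the carbonyl carbon. It bears the oxygen through a double bond, carries no hydrogen, and has two carbon neighbours, C1 and C4. C4 is the diazo carbon: it bears one hydrogen and is double-bonded to N6. N6 carries a formal positive charge and is double-bonded to the terminal atom N9, which carries a formal negative charge, and the reactant as a whole is neutral. C1 is a methylene carbon with two hydrogens, and its remaining neighbour is a second methylene group. That second group is attached to a cyclobutane ring, a ring of four carbon atoms, through one ring carbon. Neither the ring nor the second methylene group has a bond among those that change, and both appear unaltered on the product side.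

One molecule stands on the left of the arrow and two on the right. Three changes of connection separate them. C4-N6 breaks, and the pair N6 and N9 is lost from the carbon skeleton. C1-C2 breaks. C1-C4 forms in the same step, and C1 is then bonded to C4 in place of C2. Two bond orders change as drawn as well: C2-C4 rises to a double bond, and N6-N9 rises to a triple bond. The products are dinitrogen, uncharged, and a ketene in which C2 bears two double bonds, one to the oxygen and one to C4, while C4 bears its hydrogen and the methylene carbon C1.

In this class one molecule passes through the saddle point; level, geometries and harmonic frequencies: B3LYP-D3(BJ)/def2-SVP; an ideal gas, 298.15 K, 1 atm; barriers count from the reactant at its lowest located minimum. The Gibbs free energy of activation is the electronic barrier plus the changes in zero-point energy and thermal enthalpy, plus the entropy term, which is minus the temperature times the change in entropy. The barrier goes from 43.6 kcal/mol in electronic energy to 38.8 kcal/mol in free energy: by -4.8 kcal/mol. One molecule keeps its translation and nearly all its rotation: the entropy term alone comes to -1.9 kcal/mol. In the 104 reactions counted for this class the median correction is -4.9 kcal/mol, four in five from -5.6 kcal/mol to -3.6 kcal/mol; here it lies inside that range. For a further reaction of the class: its electronic barrier less 4.9 kcal/mol, margin 1.3 kcal/mol: enough in at least four of five counted reactions. For this reaction the median correction gives 38.7 kcal/mol, the computed barrier 38.8 kcal/mol: a gap of 0.1 kcal/mol, inside the margin. With the geometries unchanged, a better level, ωB97M-V/def2-TZVP, gives this step an electronic barrier of 33.4 kcal/mol.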